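`Cc1ccc([C@@:4]2(C)[CH2:8][CH:7]=[N:3]2)cc1>>Cc1ccc(/[C:4](C)=[N:3]\[CH:7]=[CH2:8])cc1`

`CO[C@@:4]1(C)[CH2:8][CH:7]=[N:3]1>>CO/[C:4](C)=[N:3]\[CH:7]=[CH2:8]`

The pair shown is made of two reactions of a single class: each time, from left to right as drawn, a four-electron ring opening of a 1-azetine.

The single change between the two reactions is the group on C4: a 4-methylphenyl group in the 4-methylphenyl member, a methoxy group in the methoxy member. On the left-hand side of each reaction stands a four-membered ring of C4, N3, C7 and C8. Within this ring, C7 and N3 share a double bond, C8 is a methylene carbon, and C4 is a saturated carbon that carries a methyl group as well as the changed group. On the right-hand side of each reaction stands an open chain running C4, N3, C7, C8, with a methylene end at C8. The same bonds change in both members. C8-C4 breaks, and the ring is gone. C8-C7 rises to a double bond, N3-C4 rises to a double bond, and C7-N3 drops to a single bond. The changed group sits directly on C4 on both sides: on the left-hand side C4 is one end of the bond that breaks, on the right-hand side it is the carbon of the double bond to N3. In the methoxy member, oxygen is the atom bound to C4. In the 4-methylphenyl member, a carbon of the benzene ring is bound to C4, and the methyl group of that substituent stands at the para position of the ring.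

The reaction energies compared are electronic ones, from the single level B3LYP-D3(BJ)/def2-SVP; which member has the lower, that is the more negative, reaction energy is said only for differences above 1.0 kcal/mol; a reaction energy is, for both members, the difference between the reactant and the product, each at its lowest located minimum, left-hand side subtracted from right-hand side; the four numbers rest on the structures optimised in the gas phase. The 4-methylphenyl member's reaction energy in the gas phase amounts to -10.2 kcal/mol, the methoxy member's to -16.1 kcal/mol; the methoxy member's reaction energy is the lower of the two, by 5.9 kcal/mol. The 4-methylphenyl member has a reaction energy of -10.0 kcal/mol in a conductor-like polarizable continuum model of acetonitrile, the methoxy member one of -17.3 kcal/mol; the two differ by 7.3 kcal/mol, with the methoxy member the lower. Run the methoxy member's reaction forwards and the 4-methylphenyl member's backwards, on paper: the energy of that exchange is the methoxy member's reaction energy less the 4-methylphenyl member's. From the gas phase to the conductor-like model of acetonitrile, +0.2 kcal/mol is the shift of the 4-methylphenyl member's reaction energy and -1.2 kcal/mol that of the methoxy member's: the difference goes from -5.9 kcal/mol to -7.3 kcal/mol, a change of 1.4 kcal/mol. Within the class (313 counted pairs from 264 reactions), the median shift of a reaction energy is 0.9 kcal/mol in size, the median change of a difference 0.4 kcal/mol; eight in ten differences change by 0.8 kcal/mol or less; for the 232 pairs that can be ranked in the gas phase, the ranking in the conductor-like model of acetonitrile is the same in 218, reversed in none and too close to call in 14; this pair was itself counted for the class. For a pair of the class that was not counted, take the difference in the conductor-like model of acetonitrile to be its value in the gas phase: within 0.8 kcal/mol of that value eight times out of ten; of the 232 ranked pairs the ranking survives in 218; one reaction energy alone shifts by 0.9 kcal/mol in the median, at least double the 0.4 kcal/mol of a difference; the 0.8 kcal/mol reflects how the differences scatter, not how accurate the continuum model is. The rule, applied to this pair, misses by 1.4 kcal/mol, outside the 0.8 kcal/mol allowed; in the gas phase as in the conductor-like model of acetonitrile, the lower reaction energy belongs to the methoxy member.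

How often such an estimate holds was counted on some computed cases of the class; for further cases it may hold less often.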